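A: Start at the far end of the drawing, `COc1ccc(-n2c3css[c:3]-3[c:4]([NH:2][C:7]([c:6]3ccc(OC)cc3[O:5]C)=[O:8])c2=O)c(OC)c1`, with a phenyl ring bearing methoxy groups at its ortho and para positions, bonded to the nitrogen of a lactam ring.

B: That lactam ring is fused to a disulfide ring. From the fusion carbon C3 we step to C4, which sits beside the lactam carbonyl and carries the amide nitrogen N2.

A: N2 holds H2 and C7, and C7 holds O8 and C6. C6 belongs to another phenyl ring with ortho and para methoxy groups, and the ortho oxygen is O5. The moving part is C7-N2.

B: No bond forms or breaks: this is a turn around the bond from carbon to nitrogen in an N-aryl amide.

A: Whose numbers do we read?

B: Behind energies and structures stands the neural network potential OrbMol v2.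

A: What sits beside O8 at each end, and what passes it on the way?

B: The side of O8 is held by C4 in the first minimum and by H2 in the second minimum. At the transition state C4 and H2 straddle the carbonyl plane and lean toward O8. In the first minimum the torsion O8-C7-N2-H2 is about 180°, at the transition state 72°, in the second minimum about 0°. At the saddle point the dihedral angle O8-C7-N2-C4 comes to -60°; it is about 0° in the first minimum and about -165° in the second minimum.

A: Does anything else turn?

B: The group joined through C6-C7 turns as well. N2-C4 turns as well on the way. In the first minimum the departure from flat about N2-C4 is about 5°, at the saddle point about 35°, in the second minimum about 50°.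

A: What becomes of the bonds around C7, and of the shape at N2?

B: In the first minimum C7-N2 is 1.35 Å, at the transition state 1.46 Å, in the second minimum 1.38 Å. The sum of the three bond angles at N2 moves from 360° through about 340° at the saddle point to 358°. At the transition state C7-O8 measures 1.20 Å; it is 1.23 Å in the first minimum and 1.21 Å in the second minimum. C7-C6 goes from 1.49 Å in the first minimum to 1.48 Å in the transition state and to 1.49 Å in the second minimum.

A: Does H2 stay beside O5?

B: The contact H2···O5 reads 3.5 Å at the transition state, against 1.9 Å in the first minimum and 3.8 Å in the second minimum.

A: What stands behind those geometries?

B: The potential was fitted to ωB97M-V with def2-TZVPD.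

A: And on what scale do we read the energies?

B: Barriers start from the first minimum, as gas-phase electronic energy.

A: Going forward takes a climb of 25.6 kcal/mol to the saddle point.

B: One initial conformer stands behind the barrier.

A: Where does the path finish?

B: Counted from the start, the final form is 9.0 kcal/mol higher. That leaves 16.6 kcal/mol for the reverse step.

A: Is this the only route for the turn?

B: Just one of the two ways over the top was followed.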